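Let us begin with what the board shows before anyone touches a calculation. We have drawn `O=C1C[C@](C2CC2)(C(F)(F)F)O1`, a four-membered lactone ring. With numbers on its atoms it becomes `O=[C:1]1[CH2:2][C@:7](C2CC2)(C(F)(F)F)[O:3]1`. Going round, C1 is the carbonyl carbon and carries the oxygen that stands outside the ring. Next to it sits C2, a methylene with two hydrogens and nothing else. C2 is bonded to C7, the quaternary centre of the molecule, and C7 bears a cyclopropyl group and a trifluoromethyl group. O3 closes the ring, bonded to both C7 and C1. Neither substituent stands on C1, C2 or O3, and both stay on C7 whichever way the ring comes apart.

There are two ways, and each cuts two ring bonds that stand opposite each other. One way is the loss of carbon dioxide: `O=[C:1]1[CH2:2][C@:7](C2CC2)(C(F)(F)F)[O:3]1>>O=[C:1]=[O:3].FC(F)(F)[C:7](C1CC1)=[CH2:2]`. Here C2-C1 breaks and C7-O3 breaks. C2-C7 rises to a double bond and O3-C1 rises to a double bond. The fragments are carbon dioxide and the alkene `[CH2:2]=[C:7](C1CC1)C(F)(F)F`, in which C7 keeps its two substituents.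

The other way is the loss of a ketene: `O=[C:1]1[CH2:2][C@@:7](C2CC2)(C(F)(F)F)[O:3]1>>O=[C:1]=[CH2:2].FC(F)(F)[C:7](C1CC1)=[O:3]`. The lactone in this drawing is the mirror image of the one above, but either enantiomer can take either path. Here C2-C7 breaks and O3-C1 breaks. C2-C1 rises to a double bond and C7-O3 rises to a double bond. The fragments are the ketene `C=C=O` and the ketone `[O:3]=[C:7](C1CC1)C(F)(F)F`, with C7 as its carbonyl carbon. The same four ring bonds are in play on both paths: what breaks on one rises to a double bond on the other.

From the structures alone, the forecaster reasoned that the carbon dioxide route should be the natural one for so small a lactone. It argued that carbon dioxide would be a very stable fragment to leave. The forecaster thought that ketene would be a less comfortable fragment. The forecaster reasoned that a trifluoromethyl group directly on the carbonyl carbon would weaken the ketone's carbonyl. The forecaster expected that the carbon dioxide path would have the lower barrier. It judged that the trifluoromethyl group would narrow the gap but leave the order in place.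

What follows is electronic energy at ωB97M-V/def2-TZVP on geometries from B3LYP-D3(BJ)/def2-SVP in the gas phase wherever nothing else is named, with each barrier counted from the reactant at its lowest located minimum. The blind forecast that the loss of carbon dioxide path would have the lower barrier holds: the barrier in electronic energy above the reactant at its lowest located minimum at ωB97M-V/def2-TZVP//B3LYP-D3(BJ)/def2-SVP in the gas phase on the loss of a ketene path, 56.2 kcal/mol, is higher than that on the loss of carbon dioxide path, 43.3 kcal/mol. On the size of the separation, the blind forecast of 5.0 kcal/mol for the gap by which the loss of carbon dioxide path would lie below the other, both barriers taken in electronic energy above the reactant at its lowest located minimum at ωB97M-V/def2-TZVP//B3LYP-D3(BJ)/def2-SVP in the gas phase, came out 7.9 kcal/mol too small.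

The loss of carbon dioxide path is favoured over the loss of a ketene path, of the paths computed, and the barrier in electronic energy above the reactant at its lowest located minimum at ωB97M-V/def2-TZVP//B3LYP-D3(BJ)/def2-SVP in the gas phase of the loss of carbon dioxide path lies 12.9 kcal/mol below that of the loss of a ketene path. A second pair of barriers belongs on the board: the barrier in electronic energy above the reactant at its lowest located minimum at B3LYP-D3(BJ)/def2-SVP in the gas phase on the loss of a ketene path, 52.4 kcal/mol, is higher than that on the loss of carbon dioxide path, 37.8 kcal/mol. On the product side of the board, the reaction energy in electronic energy between the separate, relaxed molecules of the two sides at ωB97M-V/def2-TZVP//B3LYP-D3(BJ)/def2-SVP in the gas phase on the loss of a ketene path, 31.5 kcal/mol, is higher than that on the loss of carbon dioxide path, -7.3 kcal/mol.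

How do the two transition states compare? To read them we need bond orders and charges, and bond orders are Wiberg bond orders in the IAO basis and charges are IAO charges, at B3LYP-D3(BJ)/def2-SVP. We begin with where each transition state stands: the transition state is late in both paths. Now the breaking bonds as a pair: the mean share of their change in bond order that the two breaking bonds have made at the transition state of the loss of a ketene path, 65%, and that at the transition state of the loss of carbon dioxide path, 60%, are about the same. Next we ask about the balance within the pair, and the synchronicity at the transition state of the loss of carbon dioxide path, 0.65, is smaller than that at the transition state of the loss of a ketene path, 0.95. On the carbon dioxide path we can put labels on that balance: at the transition state of the loss of carbon dioxide path, C2-C1 is less advanced than C7-O3.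

Then we walk round the ring and write a charge beside each atom on both drawings. For C2 and O3, the charge on C2 at the transition state of the loss of carbon dioxide path, -0.38 e, is more positive than that at the transition state of the loss of a ketene path, -0.47 e, and the charge on O3 at the transition state of the loss of a ketene path, -0.48 e, is more positive than that at the transition state of the loss of carbon dioxide path, -0.52 e. At C1, the charge on C1 at the transition state of the loss of carbon dioxide path, 0.58 e, is more positive than that at the transition state of the loss of a ketene path, 0.50 e. That leaves C7, the atom with both substituents, and the charge on C7 at the transition state of the loss of a ketene path, 0.31 e, is more positive than that at the transition state of the loss of carbon dioxide path, 0.18 e.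

How does the charge on C7 at the transition state go with the barrier in this pair?

In this pair the lower barrier in electronic energy above the reactant at its lowest located minimum at ωB97M-V/def2-TZVP//B3LYP-D3(BJ)/def2-SVP in the gas phase goes with the less positive charge on C7 at the transition state.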